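The forecaster thought of a seven-membered cyclic sulfone before anything else on seeing these structures. The step as drawn runs `C[C:6]1=[CH:1][CH2:4][S:9](=O)(=O)[CH2:10][CH:3]=[C:8]1C(=O)C(F)(F)F>>C/[C:6]([CH:1]=[CH2:4])=[C:8](\C(=O)C(F)(F)F)[CH:3]=[CH2:10].O=[S:9]=O`. As drawn, from left to right, this step is a cheletropic loss of sulfur dioxide from a 2,7-dihydrothiepine 1,1-dioxide to a hexa-1,3,5-triene whose middle double bond is cis along the chain. In the triene that forms, the chain runs cis through the middle double bond, so the two other groups on that bond, one of them a methyl group, stand cis to each other; whether the bond is labelled E or Z depends only on the priority ranks of its groups.

Start with the left side. The sulfur S9 carries two oxygens and is bonded to the two methylene carbons C4 and C10. Going round the ring from S9, the atoms run C4, C1, C6, C8, C3, C10 and back to S9. The ring has two double bonds, C1 to C6 and C3 to C8, and the single bond C6-C8 links them. C6 carries the methyl group and C8 carries the trifluoroacetyl group, so the methyl group stands on the C4 side of the ring and the trifluoroacetyl group on the C10 side. Two bonds break, C4-S9 and C10-S9, and both of them start at sulfur, so the fragment that leaves holds S9 and its two oxygens. On the right side the chain has double bonds at C4-C1, C6-C8 and C3-C10, with single bonds at C1-C6 and C8-C3. The methyl group and the trifluoroacetyl group stay on C6 and C8.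

The forecaster pictured both carbon-sulfur bonds going in one concerted motion. It reasoned that sulfur dioxide would be a very good fragment to lose. It reasoned as well that the ring would already hold C4 and C10 close to the geometry they need for departure. The forecaster thought that the trifluoroacetyl group should ease the climb somewhat. The forecaster judged the height of the barrier from these three points. The forecaster expected the same group to pull some asymmetry into the transition state. On that side C10-S9 should then be the more stretched bond, and C4-S9 should stretch less on the side with only the methyl group. The forecaster pictured the carbon framework as not yet settled into the triene at the saddle point. It concluded that the transition state should lie roughly midway between reactant and product.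

Now the same questions go to the calculation. The level is ωB97M-V/def2-TZVP//B3LYP-D3(BJ)/def2-SVP in the gas phase and the energies are given in free energy (low modes after Grimme, 1 atm), unless something else is named; a barrier is counted from the minimum at the reactant end of the path. For the climb to the saddle point the calculation gives a barrier of 35.6 kcal/mol in free energy (low modes after Grimme, 1 atm) above the minimum at the reactant end of the path at ωB97M-V/def2-TZVP//B3LYP-D3(BJ)/def2-SVP in the gas phase. The blind forecast of 28.0 kcal/mol for the barrier in free energy (low modes after Grimme, 1 atm) above the minimum at the reactant end of the path at ωB97M-V/def2-TZVP//B3LYP-D3(BJ)/def2-SVP in the gas phase came out 7.6 kcal/mol too low. Across the whole step it returns an 18.0 kcal/mol reaction energy in free energy (low modes after Grimme, 1 atm) between the minima at the two ends of the path at ωB97M-V/def2-TZVP//B3LYP-D3(BJ)/def2-SVP in the gas phase.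

Back to the ring, where the sulfur starts out with C4-S9 at 1.85 Å at the reactant end of the path and C10-S9 at 1.86 Å. The optimised saddle point has C4-S9 at 2.49 Å at the transition state. The forecast of 2.33 Å for C4-S9 came out 0.16 Å too short. On the trifluoroacetyl side the same structure has C10-S9 at 2.37 Å. The forecast of 2.45 Å for C10-S9 came out 0.08 Å too long, which counts as a hit. C10-S9 at the transition state, 2.37 Å, is shorter than C4-S9, 2.49 Å. The forecast that C10-S9 would be the more stretched bond does not hold.

Lengths are one measure of a bond, and there is a second one. By bond order is meant the Wiberg bond order in the IAO basis, by charge the IAO charge, at B3LYP-D3(BJ)/def2-SVP. On that measure the saddle point has C4-S9 with a bond order of 0.20 at the transition state and C10-S9 with a bond order of 0.26. The chain bonds drawn double on the right appear as C4-C1 with a bond order of 1.58, C6-C8 with a bond order of 1.37 and C3-C10 with a bond order of 1.53. The two drawn single on the right appear as C1-C6 with a bond order of 1.30 and C8-C3 with a bond order of 1.28.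

The sulfur begins as S9 with a charge of 1.91 e at the reactant end of the path and moves on to S9 with a charge of 1.46 e at the transition state. For the carbon on the methyl side the charges are C4 with a charge of -0.44 e at the reactant end of the path and C4 with a charge of -0.28 e at the transition state. For the carbon on the trifluoroacetyl side they are C10 with a charge of -0.44 e at the reactant end of the path and C10 with a charge of -0.33 e at the transition state.

That leaves the progress of the two breaking bonds. C4-S9 stands at 75% of its change in bond order, and C10-S9 stands at 63% of its change in bond order. The two breaking bonds have made 69% of their change in bond order on average. The saddle point carries a synchronicity of 0.91 at the transition state. Along the path the bonds change in one stage. As for where the saddle point sits between the two ends of the path, the blind forecast that the transition state would be central does not hold: the saddle point is late.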